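`C[N@+:5](Cc1ccccc1)([CH2:7][C:6]#[CH:1])[O-:8]>>C[N:5](Cc1ccccc1)[O:8][CH:1]=[C:6]=[CH2:7]` `C[N@@+:5](c1ccccc1)([CH2:7][C:6]#[CH:1])[O-:8]>>C[N:5](c1ccccc1)[O:8][CH:1]=[C:6]=[CH2:7]`

Each of the two reactions drawn here, read from left to right, is a [2,3] shift of propargylamine N-oxides to O-allenyl hydroxylamines.

Both the benzyl member and the phenyl member carry the same reacting unit. N5 bears a formal positive charge and is bonded to O8, which bears a formal negative charge, to a methyl group and to a propargyl chain, in which the methylene carbon C7 is joined to C6 and C6 is triple-bonded to the terminal carbon C1. In both members C1-O8 forms and C7-N5 breaks in the same step. Along the three-carbon chain, C6-C7 rises to a double bond and C1-C6 drops to a double bond. The one group that is changed is the fourth substituent on N5, the atom that loses its bond to C7. In the benzyl member this substituent is a benzyl group: its methylene carbon stands on N5 and carries the six-membered benzene ring. In the phenyl member it is a phenyl group, with a ring carbon bonded directly to N5. Each product is a neutral hydroxylamine: N5 keeps its methyl group, its benzyl or phenyl group and its bond to O8, and O8 links N5 to C1 of an allene running through C6 to the terminal methylene carbon C7.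

Which barrier is the lower is said only for gaps over 1.0 kcal/mol; the energies in both media rest on the geometries optimised in the gas phase; the two barriers have the same kind of zero: the reactant at its lowest located minimum; the numbers compared are electronic energies at B3LYP-D3(BJ)/def2-SVP. For the benzyl member the barrier in the gas phase is 17.2 kcal/mol, for the phenyl member it is 12.6 kcal/mol; between the two lies a gap of 4.6 kcal/mol, the phenyl member being the lower. The benzyl member comes to a barrier of 18.7 kcal/mol in a conductor-like polarizable continuum model of toluene, the phenyl member to one of 13.9 kcal/mol: the two lie 4.8 kcal/mol apart, and the phenyl member has the lower barrier. The benzyl member's barrier moves by +1.5 kcal/mol from the gas phase to the conductor-like model of toluene, the phenyl member's by +1.3 kcal/mol; taken as the phenyl member's barrier less the benzyl member's, the gap is -4.6 kcal/mol in the gas phase and -4.8 kcal/mol in the conductor-like model of toluene, a move of 0.2 kcal/mol. Across 46 counted pairs of 36 reactions in this class, a gap moves by 0.2 kcal/mol in the median where a barrier moves by 1.6 kcal/mol (sizes alone), and by 0.4 kcal/mol or less in eight pairs of ten; taken over the 18 pairs whose gap is called in the gas phase: the same order in the conductor-like model of toluene in 15, the other order in none, too close to call in 3; this pair is among those counted. With a further pair of the class in view, take the gap in the gas phase as the estimate of the gap in the conductor-like model of toluene, usually to within 0.4 kcal/mol; against a gap's 0.2 kcal/mol, a barrier's own median move is 1.6 kcal/mol: twice as much or more; the 0.4 kcal/mol comes from the spread of the gaps' moves and says nothing of the error of the continuum model. This pair's gap moves by 0.2 kcal/mol, within the allowance of 0.4 kcal/mol; and the order stands: the lower barrier is the phenyl member's in the gas phase and in the conductor-like model of toluene.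

How often such an estimate holds was counted on some computed cases of the class; for further cases it may hold less often.

B3LYP-D3(BJ)/def2-SVP puts the gas-phase barriers too low: on the same geometries ωB97M-V/def2-TZVP gives 26.0 kcal/mol for the benzyl member and 22.6 kcal/mol for the phenyl member.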